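`O=[C:9]1[O:2][CH2:3][C@H:4]1OC(F)(F)F`

A trifluoromethyl group, held through an oxygen, sits on C4 of the lactone `O=[C:9]1[O:2][CH2:3][C@H:4]1OC(F)(F)F`, and C4 also carries one hydrogen. Next to C4 stand the carbonyl carbon C9, which bears the exocyclic oxygen, and the methylene carbon C3, which bears two hydrogens. The step as drawn is `O=[C:9]1[O:2][CH2:3][C@H:4]1OC(F)(F)F>>O=[C:9]=[CH:4]OC(F)(F)F.[O:2]=[CH2:3]`.

The step drawn here, read from left to right, is a [2+2] cycloreversion of a beta-lactone to a ketene and a carbonyl compound.

What does the reactant look like as a whole? It is one molecule with a four-membered ring. C9 is bonded to the ring oxygen O2, O2 to C3, C3 to C4, and C4 back to C9. The ring therefore holds an ester linkage between C9 and O2, and C4 is a stereocentre as drawn.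

Which bonds are lost? Two single bonds of the ring break: the carbon-carbon bond C4-C3 and the carbon-oxygen bond O2-C9. These two bonds stand opposite each other in the ring and share no atom, so the ring opens into two fragments. One fragment holds C9 and C4, and the other holds O2 and C3.

What becomes of the two ring bonds that stay? Each of them links the two atoms of one fragment. C4-C9 rises to a double bond, and C3-O2 rises to a double bond. The exocyclic carbonyl bond at C9 is drawn double on both sides, and the trifluoromethyl group stays on its oxygen at C4.

What is new on the right? The first product is the ketene `O=[C:9]=[CH:4]OC(F)(F)F`, in which C9 now bears two double bonds and C4 bears its hydrogen and the ether oxygen. The second is formaldehyde, `[CH2:3]=[O:2]`, a new carbonyl compound built from C3 and O2.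

Counted from the reactant at its lowest located minimum; in this class one molecule passes through the saddle point; all at B3LYP-D3(BJ)/def2-SVP, geometries and harmonic frequencies too, as an ideal gas at 298.15 K and 1 atm. Added here are the changes in zero-point energy and thermal enthalpy and the entropy term, which is minus the temperature times the change in entropy. This reaction's barrier: 54.3 kcal/mol in electronic energy, 50.0 kcal/mol in free energy; the correction is -4.3 kcal/mol. The entropy term alone comes to -1.3 kcal/mol: a single molecule keeps its translation and nearly all its rotation on the way to the saddle point. 166 reactions counted for the class: a median correction of -3.4 kcal/mol, four in five between -4.2 kcal/mol and -2.7 kcal/mol; here it lies under that range. Among these reactions a correction of -3.4 kcal/mol brought the electronic barrier to the one in free energy, within a margin of 0.8 kcal/mol, in at least four cases in five. 54.3 kcal/mol less 3.4 kcal/mol leaves 50.9 kcal/mol; computed: 50.0 kcal/mol; the gap, 0.9 kcal/mol, lies outside the margin.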